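Notes to self, so I can rebuild this later: the step is `CC(C)(C)/[CH:1]=[CH:3]/[CH2:4][B:5](C)C>>CC(C)(C)[C@@H:1]([B:5](C)C)[CH:3]=[CH2:4]`.

Seeing this, the forecaster thought of boron bridging C1 and C4 at once, with C3 as the hinge. The forecaster thought the vacant orbital on boron would carry the migration across.

The step drawn here, read from left to right, is a 1,3-borotropic shift of an allylboron compound.

Keep the labels straight, reading only the drawing. In the reactant, boron sits on the methylene carbon C4 and carries two methyl groups. C1 carries the tert-butyl group, and the double bond joins C1 and C3. In the product, boron sits on C1, right beside the tert-butyl group, and the double bond joins C3 and C4 at the end of the chain. So B5-C1 forms and B5-C4 breaks, while C3-C1 drops to a single bond and C4-C3 rises to a double bond. Nothing is added or lost, and boron keeps both methyl groups. C1 goes from an alkene carbon to a saturated carbon holding boron, the tert-butyl group and one hydrogen, and the product as drawn has a stereocentre there.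

Back to the forecast. The forecaster reasoned that two things would cost energy: boron would end up on a secondary carbon beside the tert-butyl group, and a terminal alkene would replace an internal one. It concluded that the forward step would be uphill. The forecaster inferred that the transition state would be late, with the forming bond to C1 more developed than in a degenerate shift. The tert-butyl group should add a little to the barrier because boron and its two methyl groups would have to approach a carbon beside a quaternary centre. The forecaster pictured both partial bonds as stretched at the bridging boron. B5-C1 was expected to be slightly shorter than B5-C4.

Now the calculation, one item at a time. It locates a saddle point with a single imaginary frequency of 272i cm-1. The path runs in one stage. In that mode, B5-C1 makes up 21% of the stretching of the two forming and breaking bonds in the imaginary mode, and B5-C4 makes up 79% of the stretching of the two forming and breaking bonds in the imaginary mode.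

Distances next, starting with the bond to C1. The path finishes with B5-C1 measuring 1.60 Å at the product end of the path, and the saddle point comes with B5-C1 measuring 1.75 Å at the transition state. The forecast of 2.22 Å for B5-C1 was 0.47 Å too long.

Then the bond to C4. The path opens with B5-C4 measuring 1.58 Å at the reactant end of the path, and the saddle point comes with B5-C4 measuring 1.95 Å at the transition state. The forecast of 2.30 Å for B5-C4 was 0.35 Å too long.

Next question: where the saddle point stands between the two ends. By bond order is meant the Wiberg bond order in the IAO basis, by charge the IAO charge, at B3LYP-D3(BJ)/def2-SVP. For the two bonds to boron, the optimised structure has a B5-C1 bond order of 0.67 at the transition state and a B5-C4 bond order of 0.50. Along the carbon chain it has a C4-C3 bond order of 1.37 and a C3-C1 bond order of 1.18. B5-C1 is further along than B5-C4 at the transition state, and the step has a synchronicity of 0.85 at the transition state. B5-C1 has made 68% of its change in bond order at the transition state, and B5-C4 has made 50% of its change in bond order. The two forming and breaking bonds have made 59% of their change in bond order on average. The blind forecast that the transition state would be late does not hold: the saddle point is central.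

Charges go in as pairs, reactant end beside saddle point, so each atom can be read against itself. Boron shows 0.35 e on B5 at the reactant end of the path and 0.18 e on B5 at the transition state. The methylene end shows -0.38 e on C4 at the reactant end of the path and -0.30 e on C4 at the transition state. The carbon bearing the tert-butyl group shows -0.14 e on C1 at the reactant end of the path and -0.18 e on C1 at the transition state.

Energies come at the end of these notes. Unless something else is named, an energy here is an electronic energy at ωB97M-V/def2-TZVP on geometries from B3LYP-D3(BJ)/def2-SVP in the gas phase, and a barrier is counted from the minimum at the reactant end of the path. For the two ends of the path there is a reaction energy in electronic energy between the minima at the two ends of the path at ωB97M-V/def2-TZVP//B3LYP-D3(BJ)/def2-SVP in the gas phase that comes to 3.8 kcal/mol. The climb to the saddle point comes out as a 13.1 kcal/mol barrier in electronic energy above the minimum at the reactant end of the path at ωB97M-V/def2-TZVP//B3LYP-D3(BJ)/def2-SVP in the gas phase. The blind forecast of 15.0 kcal/mol for the barrier in electronic energy above the minimum at the reactant end of the path at ωB97M-V/def2-TZVP//B3LYP-D3(BJ)/def2-SVP in the gas phase was 1.9 kcal/mol too high, which counts as a hit.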